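`C/[N:1]=[N+:6](\C)[N-:3]c1cc(F)cc(F)c1.C[C:7]#[CH:4]`

Five reacting atoms, N1, N6, N3, C7 and C4, form the ring at the saddle point of `C/[N:1]=[N+:6](\C)[N-:3]c1cc(F)cc(F)c1.C[C:7]#[CH:4]>>C[N:1]1[N:6](C)[N:3](c2cc(F)cc(F)c2)[C:7](C)=[CH:4]1`. As drawn, from left to right, this step is a 1,3-dipolar cycloaddition of an azimine to an alkyne.

In `C/[N:1]=[N+:6](\C)[N-:3]c1cc(F)cc(F)c1` the chain of nitrogen atoms runs N1, N6, N3. N1 and N6 each carry a methyl group, N6 bears the formal positive charge, and N3 bears the formal negative charge and the aryl ring with its two fluorine atoms. In `[CH:4]#[C:7]C`, C7 carries the methyl group and C4 carries the hydrogen. Two bonds form, N1-C4 and N3-C7. N1-N6 drops to a single bond, and C4-C7 drops to a double bond. The product holds a ring of five atoms, in which the methyl-bearing C7 is joined to N3 and C4 is joined to N1.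

The saddle point and the minima on both sides were optimised at B3LYP-D3(BJ)/def2-SVP, and every other level named below is a single point on those geometries. How high is the barrier at the level of the optimisation? What barrier does each of the other levels give, and what reaction energy goes with each?

Barriers are counted from the separated molecules; unless something else is named they are given in electronic energy, in the gas phase, at B3LYP-D3(BJ)/def2-SVP. The starting figure is a barrier in electronic energy above the separated molecules at B3LYP-D3(BJ)/def2-SVP in the gas phase that comes to 12.0 kcal/mol. The single point that keeps the basis set gives a barrier in electronic energy above the separated molecules at B3LYP/def2-SVP//B3LYP-D3(BJ)/def2-SVP in the gas phase that comes to 20.3 kcal/mol. A change of basis set alone gives a barrier in electronic energy above the separated molecules at B3LYP-D3(BJ)/6-31G(d)//B3LYP-D3(BJ)/def2-SVP in the gas phase that comes to 11.0 kcal/mol. The remaining single point, with another functional and another basis set, gives a barrier in electronic energy above the separated molecules at PBE0-D3(BJ)/def2-TZVP//B3LYP-D3(BJ)/def2-SVP in the gas phase that comes to 14.5 kcal/mol.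

Now the two ends of the path. Between reactants and product the optimised structures give a -64.4 kcal/mol reaction energy in electronic energy between the separate, relaxed molecules of the two sides at B3LYP-D3(BJ)/def2-SVP in the gas phase. The single point that keeps the basis set returns a -56.6 kcal/mol reaction energy in electronic energy between the separate, relaxed molecules of the two sides at B3LYP/def2-SVP//B3LYP-D3(BJ)/def2-SVP in the gas phase. The change of basis set alone returns a -63.3 kcal/mol reaction energy in electronic energy between the separate, relaxed molecules of the two sides at B3LYP-D3(BJ)/6-31G(d)//B3LYP-D3(BJ)/def2-SVP in the gas phase. The remaining single point returns a -64.1 kcal/mol reaction energy in electronic energy between the separate, relaxed molecules of the two sides at PBE0-D3(BJ)/def2-TZVP//B3LYP-D3(BJ)/def2-SVP in the gas phase.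

Two shifts of the barrier remain, each taken against the level of the optimisation. For the single point that keeps the basis set, in electronic energy in the gas phase, the change from B3LYP-D3(BJ)/def2-SVP to B3LYP/def2-SVP//B3LYP-D3(BJ)/def2-SVP raises the barrier, counted from the separated molecules, by 8.3 kcal/mol. For the single point with another functional and another basis set, in electronic energy in the gas phase, the change from B3LYP-D3(BJ)/def2-SVP to PBE0-D3(BJ)/def2-TZVP//B3LYP-D3(BJ)/def2-SVP raises the barrier, counted from the separated molecules, by 2.5 kcal/mol.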